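Start with the two molecules as drawn. The diene `C[C:2]1=[CH:4][CH:6]=[CH:1]C1` is a five-membered carbocycle with two conjugated double bonds, C2-C4 and C6-C1, joined through the single bond C4-C6. One end of that unit, C2, carries a methyl group; the other end, C1, carries only hydrogen. Both ends are tied to the same ring methylene. The partner `COC(=O)[CH:7]=[CH2:8]` is an alkene, C7-C8, with a methyl ester group on C7 and a plain methylene end at C8.

The product `COC(=O)[C@H:7]1[C@@:2]2(C)C[C@H:1]([CH:6]=[CH:4]2)[CH2:8]1` tells which atoms meet. C2-C7 forms and C1-C8 forms, so the methyl-bearing carbon ends up next to the ester-bearing carbon, and the ring methylene becomes a one-carbon bridge. Within the diene, C2-C4 drops to a single bond, C6-C1 drops to a single bond, and C4-C6 rises to a double bond. In the alkene, C7-C8 drops to a single bond. At the saddle point the reacting atoms form a ring of six atoms, the diene is s-cis, and the approach located is the exo one.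

All geometries, the saddle point and the minima on both sides, were optimised at B3LYP-D3(BJ)/def2-SVP in the gas phase. The other levels are single points on these geometries. What does a chemist want from this? How high is the barrier, what is the reaction energy, and how does each number read when another level is named beside it?

One convention comes before any number: barriers are counted from the separated molecules; unless something else is named they are given in electronic energy, in the gas phase, at B3LYP-D3(BJ)/def2-SVP. For the geometry's own level the result is a barrier of 5.3 kcal/mol in electronic energy above the separated molecules at B3LYP-D3(BJ)/def2-SVP in the gas phase. The matching value for the whole step is a -28.2 kcal/mol reaction energy in electronic energy between the separate, relaxed molecules of the two sides at B3LYP-D3(BJ)/def2-SVP in the gas phase.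

Next comes the single point that yields a barrier of 11.8 kcal/mol in electronic energy above the separated molecules at ωB97M-V/def2-TZVP//B3LYP-D3(BJ)/def2-SVP in the gas phase. Set against the geometry's own level, in electronic energy in the gas phase, the change from B3LYP-D3(BJ)/def2-SVP to ωB97M-V/def2-TZVP//B3LYP-D3(BJ)/def2-SVP raises the barrier, counted from the separated molecules, by 6.5 kcal/mol. For the two sides of the step, the same calculation finds a -30.8 kcal/mol reaction energy in electronic energy between the separate, relaxed molecules of the two sides at ωB97M-V/def2-TZVP//B3LYP-D3(BJ)/def2-SVP in the gas phase.

The remaining single point has a barrier of 11.7 kcal/mol in electronic energy above the separated molecules at ωB97X-D/6-311+G(d,p)//B3LYP-D3(BJ)/def2-SVP in the gas phase. Its value for the whole step is a -30.4 kcal/mol reaction energy in electronic energy between the separate, relaxed molecules of the two sides at ωB97X-D/6-311+G(d,p)//B3LYP-D3(BJ)/def2-SVP in the gas phase. As for the difference from the starting number, in electronic energy in the gas phase, the change from B3LYP-D3(BJ)/def2-SVP to ωB97X-D/6-311+G(d,p)//B3LYP-D3(BJ)/def2-SVP raises the barrier, counted from the separated molecules, by 6.4 kcal/mol.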